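Look first at what surrounds the reacting atoms in the starting material, `CS[C:2](=[S:7])[O:4][c:3]1cccc(C(=O)N(C)C)c1`. C2 has three partners: the sulfur of a methylthio group, S7 through a double bond and O4 through a single bond. S7 is a terminal sulfur, bonded to C2 alone. O4 is the bridge from C2 to C3, a carbon of a six-membered benzene ring, and C2 itself stands outside that ring. The two ring neighbours of C3 each carry a hydrogen. Next to one of those neighbours, a ring carbon carries the dimethylamide group, meta to C3. That group is attached to the ring through its carbonyl carbon, and its nitrogen carries two methyl groups. The product as drawn is `CS[C:2]([S:7][c:3]1cccc(C(=O)N(C)C)c1)=[O:4]`. Neither structure has a formal charge. As drawn, from left to right, this step is a 1,3 shift of an aryl group from oxygen to sulfur in O-aryl thiono compounds.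

Four atoms take part in the change: C2, O4, S7 and C3. The C3-O4 bond breaks and the C3-S7 bond forms. The C2-S7 bond drops to a single bond, and the O4-C2 bond rises to a double bond. New in the product is the link from S7 to the ring at C3, and C2 now bears a carbonyl oxygen and two sulfur atoms.

Geometries from B3LYP-D3(BJ)/def2-SVP; on them electronic energies in the gas phase, barriers from the reactant at its lowest located minimum. 41.8 kcal/mol at B3LYP-D3(BJ)/def2-SVP, 38.9 kcal/mol at B3LYP-D3(BJ)/def2-TZVP: this step's barrier moves by -2.9 kcal/mol between the two. In its class, 253 steps computed alike, the same change comes to -2.3 kcal/mol in the median and to between -2.5 kcal/mol and -1.9 kcal/mol in eight of ten: this step lies under the lower end of that span. What to allow for on a next step of this class computed alike: 0.4 kcal/mol around the barrier at B3LYP-D3(BJ)/def2-SVP with the class's median added, as in eight of ten or more of these steps. The bare distance between this step's two barriers is 2.9 kcal/mol; with the median added the sum reads 39.5 kcal/mol and misses by 0.6 kcal/mol: outside the allowance. This step is itself among the 253 steps counted.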